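Which bonds have to be made and broken in `C/[N:1]=[N+:2](\C)[N-:7]C.C1[CH:9]=[CH:8]1>>C[N:1]1[N:2](C)[N:7](C)[C@H:8]2C[C@@H:9]12`, what barrier does this step have at each of two levels of theory, and what does its class say for a next step of that class?

The step drawn here, read from left to right, is a 1,3-dipolar cycloaddition of an azimine to an alkene.

Two bonds have to be made, N1-C9 and N7-C8. N1-N2 drops to a single bond, and C9-C8 drops to a single bond. N2-N7 is drawn as a single bond on both sides of the reaction. Every atom of the two reactants stands in the product.

The azimine `C/[N:1]=[N+:2](\C)[N-:7]C` is an open chain of three nitrogen atoms, N1, N2 and N7, and each of them carries one methyl group. N2 bears a formal positive charge, N7 bears a formal negative charge, and N1 bears no formal charge. The alkene `C1[CH:9]=[CH:8]1` is cyclopropene: a three-membered ring of C8, C9 and one methylene carbon. C8 and C9 each carry one hydrogen atom and no other group, and the two are equivalent as drawn.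

The two ends of the nitrogen chain are the atoms that take the new bonds: N1 bonds to C9 and N7 bonds to C8, while N2 keeps its methyl group and takes no new bond. At the saddle point the reacting atoms form a ring of five atoms, and the shape is exo.

The product `C[N:1]1[N:2](C)[N:7](C)[C@H:8]2C[C@@H:9]12` has a new five-membered ring of N1, N2, N7, C8 and C9, fused along C8-C9 to the three-membered ring, and its three nitrogen atoms carry no formal charge.

Both barriers are electronic energies in the gas phase, counted from the separated molecules, on geometries from B3LYP-D3(BJ)/def2-SVP. Between B3LYP-D3(BJ)/def2-SVP and B3LYP-D3(BJ)/def2-TZVP this step's barrier moves by +3.6 kcal/mol: from 8.3 kcal/mol to 11.9 kcal/mol. That move has a median of +6.4 kcal/mol in its class (162 steps computed alike) and runs from +4.5 kcal/mol to +7.8 kcal/mol in eight of ten: this step lies under the lower end of that span. In eight of ten or more of these steps the class's median, added to the barrier at B3LYP-D3(BJ)/def2-SVP, gave the barrier at B3LYP-D3(BJ)/def2-TZVP to within 1.9 kcal/mol: on a next step of the class computed alike allow for that much. For this step the sum is 14.7 kcal/mol and the barrier at B3LYP-D3(BJ)/def2-TZVP 11.9 kcal/mol: 2.8 kcal/mol apart, outside the allowance; with nothing added the two barriers lie 3.6 kcal/mol apart; this step is itself among the 162 steps counted.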